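Start with what is drawn. In `c1ccc([C:9]#[N+:5][CH2-:1])cc1` a phenyl ring sits on C9, which is triply bonded to the positively charged N5, and N5 carries the negatively charged methylene carbon C1. In `CC(=O)[C:2]#[CH:7]` an acetyl group sits on C2, while the other alkyne carbon, C7, bears only a hydrogen. The product `CC(=O)[C:2]1=[CH:7][C:9](c2ccccc2)=[N:5][CH2:1]1` is a five-membered ring. To get there, C9-C7 forms and C1-C2 forms, and the alkyne bond C7-C2 drops to a double bond, as does the triple bond C9-N5. So the phenyl-bearing carbon joins the unsubstituted alkyne end, and the methylene carbon joins the end that holds the acetyl group.

How high is the barrier for this ring closure? And what does that word mean, when one saddle point can be quoted in several kinds of energy and counted from two starting points?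

A convention comes before any value: the level is ωB97M-V/def2-TZVP//B3LYP-D3(BJ)/def2-SVP in the gas phase and the energies are given in electronic energy, unless something else is named; a barrier is counted from the separated molecules. On that footing the calculation finds a 1.8 kcal/mol barrier in electronic energy above the separated molecules at ωB97M-V/def2-TZVP//B3LYP-D3(BJ)/def2-SVP in the gas phase.

Now the kind of energy, one correction at a time. With the vibrations of the resting molecules included, the same saddle point stands at a 2.6 kcal/mol barrier in electronic energy with zero-point energy above the separated molecules at ωB97M-V/def2-TZVP//B3LYP-D3(BJ)/def2-SVP in the gas phase. The enthalpy of activation is the heat content of the transition state minus that of the starting materials, thermal energy included. Here it comes out as a 2.4 kcal/mol barrier in enthalpy above the separated molecules at ωB97M-V/def2-TZVP//B3LYP-D3(BJ)/def2-SVP in the gas phase. The free energy is the next kind, and the computed value is a 14.1 kcal/mol barrier in free energy (harmonic, 1 atm) above the separated molecules at ωB97M-V/def2-TZVP//B3LYP-D3(BJ)/def2-SVP in the gas phase. What does a different handling of the softest vibrations do to it? That treatment leads to a 15.5 kcal/mol barrier in free energy (low modes after Grimme, 1 atm) above the separated molecules at ωB97M-V/def2-TZVP//B3LYP-D3(BJ)/def2-SVP in the gas phase. What does the standard state do? The harmonic version then becomes a 12.2 kcal/mol barrier in free energy (harmonic, 1 M) above the separated molecules at ωB97M-V/def2-TZVP//B3LYP-D3(BJ)/def2-SVP in the gas phase, and with both changes applied the result is a 13.6 kcal/mol barrier in free energy (low modes after Grimme, 1 M) above the separated molecules at ωB97M-V/def2-TZVP//B3LYP-D3(BJ)/def2-SVP in the gas phase.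

Now the starting point of the count. From where else can the climb be counted, once the two molecules have met and no bond has changed yet? For that second starting point the optimised structures yield a 6.6 kcal/mol barrier in electronic energy above the complex of the two partners at ωB97M-V/def2-TZVP//B3LYP-D3(BJ)/def2-SVP in the gas phase. In free energy the same count shows an 8.9 kcal/mol barrier in free energy (harmonic, 1 atm) above the complex of the two partners at ωB97M-V/def2-TZVP//B3LYP-D3(BJ)/def2-SVP in the gas phase. How far apart do the two zeros lie at the level of the geometries? There, counted from the complex of the two partners the barrier in electronic energy at B3LYP-D3(BJ)/def2-SVP in the gas phase is 6.7 kcal/mol higher than counted from the separated molecules. One caution: in a basis of this size each partner borrows the other's basis functions once the two are close, which lowers the complex and the transition state by a few kcal/mol against the separated molecules (basis-set superposition).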